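At the reactant end of the path, before any bond has started to change, there are two molecules to look at: the alcohol `OCC1CC1` and the imine `C/C=N/C`. With the reacting atoms labelled, the whole step is drawn as `C1CC1[CH2:9][OH:8].C/[CH:7]=[N:4]/C>>C1CC1[CH:9]=[O:8].C[CH2:7][NH:4]C`.

As drawn, from left to right, this step is an uncatalysed transfer of two hydrogens from an alcohol to an imine.

Take the alcohol. It is a primary alcohol: C9 carries O8, and O8 carries H8 and nothing else. C9 also carries two hydrogens, H9 and one that stays in place, and its remaining bond goes to a cyclopropane ring. The ring has three carbons. It stands unchanged on both sides of the arrow.

Now the imine. C7 and N4 are joined by a double bond. C7 carries a methyl group and one hydrogen, and N4 carries a methyl group and no hydrogen. Neither molecule bears a formal charge, on either side of the arrow. The groups at the reacting atoms, then, are these: the cyclopropane ring and a spectator hydrogen on C9, a methyl group and a spectator hydrogen on C7, and a methyl group on N4.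

Next, the bookkeeping of bonds. Two bonds form: H9-C7 and H8-N4. Two bonds break: H9-C9 and O8-H8. H9 goes from carbon to carbon, from C9 to C7, and H8 goes from oxygen to nitrogen, from O8 to N4. The two hydrogens leave neighbouring atoms, C9 and O8, and arrive at neighbouring atoms, C7 and N4. C9-O8 rises to a double bond, and C7-N4 drops to a single bond.

On the right of the arrow stand the aldehyde `[O:8]=[CH:9]C1CC1` and the amine `C[CH2:7][NH:4]C`. In the aldehyde, C9 carries the carbonyl oxygen O8, the cyclopropane ring and the hydrogen that stayed in place. In the amine, C7 carries its methyl group, its own hydrogen, the former H9 and N4, while N4 carries its methyl group, the former H8 and C7. H8 and H9 are the only atoms that change partners, and no carbon-carbon bond forms or breaks anywhere in the step.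

Energies are electronic, at B3LYP-D3(BJ)/def2-SVP in the gas phase, counted from the complex of the two partners; how far a bond has come means the share made of its change in Wiberg bond order between the path's two ends. 31.5 kcal/mol is the barrier, -2.6 kcal/mol the reaction energy. The saddle point in numbers: H9-C7 1.54 Å (bond order 0.32), H8-N4 1.15 Å (bond order 0.59), H9-C9 1.27 Å (bond order 0.60) and O8-H8 1.36 Å (bond order 0.30). There the four forming and breaking bonds have come 49% of their way on the mean; in its class, 76 steps computed alike, the median is 52% and eight of ten lie between 49% and 56%: this step lies at the lower edge of that span, within a point of its end. Of these steps the half with a reaction energy of +3.8 kcal/mol or under has its saddle points at a median of 50%, the other half at 54%: in this class the bonds have come less far at the saddle points of the less uphill steps; this step is of the less uphill half. Over 154 classes computed alike the classes' saddle points lie at a median of 26% in the most downhill third of the classes, by their median reaction energies (-108.0 kcal/mol to -35.0 kcal/mol), of 39% in the middle third and of 51% in the third at the uphill end (-10.0 kcal/mol to +38.3 kcal/mol); this step's class, at +3.8 kcal/mol, stands in the last third; for related steps textbooks know this direction, the more downhill the earlier the saddle point, as the Hammond postulate. In this step's class the bonds have come within 4 points of the class's median in eight of ten or more of the steps: so much to allow for on a next step of the class; less far the less uphill that next step is.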